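`O=C[C:5]1([CH:1]=[O:14])C[CH2:3]1>>O=C[C:5]1=[CH:1][O:14][CH2:3]C1` is the first reaction and `[H]/[N:11]=[CH:6]/[CH:2]1C[CH:12]1[CH2:7]C>>C/[CH:7]=[CH:12]\C/[CH:2]=[CH:6]/[NH2:11]` the second. Note to self: pin down every labelled atom before touching anything else.

Reactant of the first reaction: a cyclopropane whose three ring atoms are one quaternary carbon and two methylenes. C5 is that quaternary carbon, and it bears two formyl groups. C1 is the carbon of one formyl group and O14 is the oxygen of the same group. The other formyl group carries no labels on its atoms, and nothing on it changes in the drawing. C3 is one of the two ring methylenes, bonded to C5 and to the unlabelled ring methylene. Both aldehydes hang on one ring carbon, and the other two ring carbons bear nothing but hydrogens.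

Reactant of the second reaction: another cyclopropane, this time with substituents on two different ring carbons. C2 and C12 are those two ring carbons, each with one hydrogen, and an unlabelled methylene completes the ring between them. C6 is the imine carbon attached to C2, and N11 is the imine nitrogen, double-bonded to C6 and carrying one hydrogen of its own. C12 bears an ethyl group. C7 is the methylene carbon of that ethyl group, bonded to C12 and to an unlabelled methyl, and H7 is one of the two hydrogens on C7.

Then the changes in the first reaction. The ring bond C5-C3 breaks, and C3-O14 forms: the formyl oxygen ends up on the ring methylene. C5-C1 rises to a double bond and C1-O14 drops to a single bond. The carbonyl of that formyl group is gone, and a carbon-carbon double bond stands in the product. The three-membered ring has opened and a five-membered ring has closed, made up of C5, C1, O14, C3 and the unlabelled methylene. The product is a dihydrofuran: O14 now links C1 and C3 as an enol ether oxygen, and the unlabelled formyl group stays on C5, which is now an alkene carbon. Every hydrogen stays on the carbon it started on. In the calculation the reacting atoms C3, C5, C1 and O14 form a ring of four atoms at the transition state.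

The second reaction has H7 on the move. C7-H7 breaks and N11-H7 forms, so the hydrogen passes from the ethyl group to the imine nitrogen. The ring bond C2-C12 breaks in the same step. C12-C7 rises to a double bond, C6-C2 rises to a double bond, and N11-C6 drops to a single bond. Nothing closes here: the cyclopropane opens, and the product is an open chain of six carbons with a nitrogen at one end. The unlabelled ring methylene is now the link between C12 and C2, with one carbon-carbon double bond on each side of it. The methyl end of the old ethyl group now hangs on the alkene carbon C7. N11 ends as an amino group with two hydrogens, attached to C6, and that end of the chain is an enamine. The imine is gone. The computed transition state holds the reacting atoms N11, C6, C2, C12, C7 and H7 in a ring of six atoms.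

Now the two drawings next to each other, without labels. Both reactants are cyclopropanes with a carbon-heteroatom double bond one atom away from the ring. In both, one ring bond breaks, that double bond drops to a single bond, and a new carbon-carbon double bond appears between the group's carbon and the ring carbon that carried it. They part at the heteroatom and at where it ends up: oxygen in one, nitrogen in the other; the oxygen ends bonded to a carbon of the old ring, and the nitrogen ends bonded to a hydrogen from the side chain. The first product keeps a ring and a formyl group, and the second product is an open chain. Bonds to hydrogen can be counted straight off the reactants: six in the first reaction, two on the formyl carbons and four on the ring methylenes; eleven in the second, one on nitrogen, one on the imine carbon, two on the substituted ring carbons, two on the ring methylene, two on the ethyl methylene and three on the methyl.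

On the pair of cyclopropanes, in the second reaction a hydrogen is among the atoms whose bonds form or break, in the first reaction none is; both start from one molecule and end as one; the two are paired because their electronic barriers lie within 5.0 kcal/mol, their heavy atoms within three, they share no molecule and are not of one class. Both drawings start with a three-membered ring and end with that ring opened.

All barriers here stand at ωB97M-V/def2-TZVP on geometries from B3LYP-D3(BJ)/def2-SVP in the gas phase; each barrier is counted from the minimum at the reactant end of the path. Zero-point and thermal terms come from a frequency calculation at B3LYP-D3(BJ)/def2-SVP, at 298.15 K.

The barrier of the first reaction, kind by kind, in kcal/mol: 46.9 (electronic energy), 45.6 (with zero-point energy), 45.3 (enthalpy), 45.6 (free energy, harmonic, 1 atm), 45.6 (free energy, low modes after Grimme, 1 M).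

The barrier of the second reaction, kind by kind, in kcal/mol: 50.2 (electronic energy), 46.7 (with zero-point energy), 46.2 (enthalpy), 47.9 (free energy, harmonic, 1 atm), 47.6 (free energy, low modes after Grimme, 1 M).

A single molecule stands on the left of each arrow in the drawings. A move of the standard state from 1 atm to 1 M changes neither free-energy barrier: one species goes in and one saddle point comes out in each reaction. What is left of the last step once the standard state is set aside, about -0.1 in the first reaction and about -0.3 kcal/mol in the second, is the low modes' treatment after Grimme.

The second reaction's barrier is the higher in both: by 3.3 kcal/mol in electronic energy and by 2.0 kcal/mol in free energy (low modes after Grimme, 1 M), a gap narrower by 1.3 kcal/mol. Zero-point energy gives +2.2, the step to enthalpy +0.2, the step to free energy -1.4 and the last step +0.3 kcal/mol to the first reaction's barrier less the second's: in sum +1.3 kcal/mol, from -3.3 kcal/mol in electronic energy to -2.0 kcal/mol in free energy (low modes after Grimme, 1 M); a plus raises the first reaction's barrier against the second's. No other step moves the gap as far as zero-point energy does; in 74 of every 100 pairs of this kind (a hydrogen at the changing bonds in one reaction alone; both from one molecule to one) drawn as this one is, computed alike, in which one step leads at all, the same step leads; what zero-point energy gives, the step to free energy takes back in part. Adding zero-point energy moves the second reaction's barrier by -3.5 and the first reaction's by -1.3 kcal/mol: the second reaction's step is the lower by 2.2 kcal/mol.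

C7-H7 sits on the ethyl group of the second reaction, at the methylene carbon joined to the ring atom C12. Above 2,500 cm-1 the first reaction has six modes in the reactant and six at the saddle point, the second eleven and ten; in both the first count equals the number of bonds to hydrogen atoms; the second reaction has one such mode fewer at its saddle point and one bond to hydrogen that breaks, C7-H7; the first reaction has none fewer and none that breaks. Stretches of bonds to hydrogen on one side, everything else on the other: the modes above 2,500 cm-1 move the first reaction's barrier by -0.1 and the second's by -4.3 kcal/mol: the second reaction's part is the lower by 4.2 kcal/mol; all other modes together move the first's by -1.2 and the second's by +0.8 kcal/mol.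

Back to the two cyclopropanes: in this pair, as in 79 of 100 of its kind, the lower zero-point step is that of the reaction with a hydrogen among the atoms whose bonds form or break; here every pair of the kind is counted, whichever step leads, and only the two zero-point steps are compared. In the second reaction one stretch of a bond to hydrogen, a mode above 2,500 cm-1, is there in the reactant and not at the saddle point: that of the bond that breaks; its zero-point energy comes off the barrier; all other modes together take back 2.0 kcal/mol of the 4.2 kcal/mol that the modes above 2,500 cm-1 put between the two zero-point steps.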